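The bonds to be made and broken are named here by the atom labels of the reaction as drawn, `COC(=O)[CH:7]=[N+:4]=[N-:3].C1CC[C:5](=[S:6])C1>>COC(=O)[C@H:7]1[N:4]=[N:3][C:5]2(CCCC2)[S:6]1`. As drawn, from left to right, this step is a 1,3-dipolar cycloaddition of a diazo compound to a thiocarbonyl group. C7-S6 and N3-C5 are the new bonds on the product side. C7-N4 drops to a single bond, and S6-C5 drops to a single bond; no atom leaves its partner. On the left stands methyl diazoacetate, `COC(=O)[CH:7]=[N+:4]=[N-:3]`, with the chain C7, N4, N3, a formal positive charge on N4 and a formal negative charge on N3. C7 bears one hydrogen and the methyl ester group. Its partner is cyclopentanethione, `[S:6]=[C:5]1CCCC1`, in which S6 is doubly bonded to C5, and C5 belongs to a five-membered carbon ring, where it is joined to two methylene groups. On the right stands one molecule, `COC(=O)[C@H:7]1[N:4]=[N:3][C:5]2(CCCC2)[S:6]1`, with a new five-membered ring of S6, C7, N4, N3 and C5 and no formal charges. C5 is now a member of both rings, bonded to S6, N3 and the two methylene groups. C7 is a stereocentre as drawn, bonded to S6, N4, its hydrogen and the ester group. The energies are electronic, in the gas phase; each reaction energy is taken between the separate, relaxed molecules of the two sides; one set of geometries, optimised at B3LYP-D3(BJ)/def2-SVP, serves both levels. At M06-2X/def2-TZVP this step's reaction energy is -23.0 kcal/mol; at ωB97M-V/def2-TZVP it is -26.8 kcal/mol: the reaction energy shifts by -3.8 kcal/mol. In this class, with 71 steps counted, the median shift is -3.3 kcal/mol, with eight of ten between -4.0 kcal/mol and -2.6 kcal/mol; this step, one of those counted, lies inside that span. For a further step in this class, the class's rule gives that step's reaction energy at ωB97M-V/def2-TZVP as the one at M06-2X/def2-TZVP less 3.3 kcal/mol, usually to within 0.7 kcal/mol (how far that span reaches from its median); that margin is on the change of level alone. Applied to this step, the rule turns -23.0 kcal/mol into -26.3 kcal/mol (less 3.3 kcal/mol); the value computed at ωB97M-V/def2-TZVP is -26.8 kcal/mol; the two values lie 0.5 kcal/mol apart, inside the margin.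

How often such an estimate holds was counted on some computed cases of the class; for further cases it may hold less often.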